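`C/[CH:6]=[C:8](/C)N.[H]/N=[C:3](\C)[NH2:9]`

One partner is drawn with a double bond between C6 and C8. C6 bears a methyl group and a hydrogen, while C8 bears a methyl group and an amino group. The other partner is built around C3, which bears a methyl group, a doubly bonded nitrogen with its hydrogen, and the amino nitrogen N9. The reaction as drawn is `C/[CH:6]=[C:8](/C)N.[H]/N=[C:3](\C)[NH2:9]>>[H]/N=[C:3](\C)[CH:6](C)[C:8](C)(N)[NH2:9]`. Reading across the arrow, C3-C6 forms as a new bond, N9-C8 forms as a new bond, and C3-N9 breaks. C8-C6 drops to a single bond. Two bonds thus form and one breaks. C3 keeps its methyl group and its doubly bonded nitrogen, and C6 keeps its methyl group and its hydrogen. C8 carries two amino groups on the right of the arrow, so the nitrogen N9 has moved from C3 to C8. The reacting atoms C3, C6, C8 and N9 form a ring of four atoms at the transition state.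

From the structures one would expect C6 to be the nucleophilic end, pushed by the lone pair of the amino group on C8. The forecaster judged C3 to be the electrophilic position of the amidine. It reasoned that C6 would add to C3 and leave C8 as a positive iminium carbon. The forecaster mistakenly thought that the amidine part would then take on negative charge over its two nitrogens, though with C3 saturated the formal charge would sit on the former imine nitrogen alone. N9 should then lie close to the positive C8 across the short span. The forecaster expected N9-C8 to change before C3-N9 because bonding to a cation should cost nothing. The forecaster argued that the four-atom ring would raise the barrier. It reasoned that charge separation with no solvent to stabilise it would raise the barrier too. The methyl groups and the two donor nitrogens should soften it somewhat. The transition state was expected to be central, with the carbon-carbon bond partly made and the nitrogen shift only beginning. The path should run in two stages through a single transition state: carbon-carbon addition and then nitrogen transfer.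

The path itself comes next. Unless something else is named, an energy here is an electronic energy at B3LYP-D3(BJ)/def2-SVP in the gas phase, and a barrier is counted from the complex of the two partners. Bond orders are Wiberg bond orders in the IAO basis. The three distances to look at run between C3 and C6, between N9 and C8, and between C3 and N9. On the climb, at 2% of the stretch of the path in which the bonds change the electronic energy at B3LYP-D3(BJ)/def2-SVP in the gas phase is 24.1 kcal/mol above the complex of the two partners, with C3-C6 at 2.37 Å (bond order 0.10), N9-C8 at 2.61 Å (0.00), C3-N9 at 1.41 Å (1.08). Where does the transition state lie? The transition state comes at 47% of the stretch of the path in which the bonds change. There, at 47% of the stretch of the path in which the bonds change the electronic energy at B3LYP-D3(BJ)/def2-SVP in the gas phase is 57.3 kcal/mol above the complex of the two partners, with C3-C6 at 1.66 Å (bond order 0.79), N9-C8 at 1.95 Å (0.45), C3-N9 at 1.53 Å (0.87). The point at 47% of that stretch is not the path's end: its energy stands 59.1 kcal/mol above the minimum at the product end of the path. The step comes out with a -1.8 kcal/mol reaction energy in electronic energy between the minima at the two ends of the path at B3LYP-D3(BJ)/def2-SVP in the gas phase.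

How high is the barrier of this step? The calculation puts it at a 57.3 kcal/mol barrier in electronic energy above the complex of the two partners at B3LYP-D3(BJ)/def2-SVP in the gas phase. Beside it stands a 57.2 kcal/mol barrier in electronic energy above the complex of the two partners at ωB97M-V/def2-TZVP//B3LYP-D3(BJ)/def2-SVP in the gas phase. For the height, the blind forecast of 39.0 kcal/mol for the barrier in electronic energy above the complex of the two partners at B3LYP-D3(BJ)/def2-SVP in the gas phase lies 18.3 kcal/mol under the calculated value. On the place of the saddle point along the path, the blind forecast that the transition state would be central holds: judged by how far the bond changes have come, the transition state is central.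

Do the three bonds change together or one after the other? C3-C6 reaches half of its change at 24% of the stretch of the path in which the bonds change, N9-C8 reaches half of its change at 48% of that stretch, and C3-N9 reaches half of its change at 72% of that stretch. Along the path N9-C8 lags behind C3-C6, and along the path C3-N9 lags behind C3-C6. Concerning the sequence of the two nitrogen bonds, the blind forecast that N9-C8 would change before C3-N9 along the path holds: along the path C3-N9 lags behind N9-C8. The forecast that the path would run in two stages does not hold: the path runs in one stage.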